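Two bonds have to be made in `Br[C:3]#[N+:7][O-:4].FC(F)(F)Oc1cccc([CH:2]=[O:1])c1>>FC(F)(F)Oc1cccc([C@H:2]2[O:4][N:7]=[C:3](Br)[O:1]2)c1`: C3-O1 and O4-C2. The carbonyl oxygen O1 goes to C3, the carbon that carries the bromine, and O4 goes to C2, the carbon that carries the aryl ring. No bond breaks outright: O1-C2 drops to a single bond, and C3-N7, drawn triple on the left, is drawn double on the right. The drawn product holds a ring of five atoms: O1, C2, O4, N7 and C3. As drawn, from left to right, this step is a 1,3-dipolar cycloaddition of a nitrile oxide to a carbonyl group.

Where does the path between these two ends have its saddle point? The saddle point and the minima on both sides were optimised at B3LYP-D3(BJ)/def2-SVP, and at the saddle point the reacting atoms form a ring of five atoms. Every other level named here is a single point on these geometries.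

How high is the barrier at the geometry's own level? Energies are given in electronic energy at B3LYP-D3(BJ)/def2-SVP in the gas phase and a barrier is counted from the complex of the two partners, unless something else is named. The calculation gives a barrier of 16.7 kcal/mol in electronic energy above the complex of the two partners at B3LYP-D3(BJ)/def2-SVP in the gas phase.

What do the other levels give for this same saddle point? A single point yields a barrier of 20.3 kcal/mol in electronic energy above the complex of the two partners at M06-2X/def2-TZVP//B3LYP-D3(BJ)/def2-SVP in the gas phase. The next one yields a barrier of 19.3 kcal/mol in electronic energy above the complex of the two partners at ωB97X-D/def2-SVP//B3LYP-D3(BJ)/def2-SVP in the gas phase. The third brings a barrier of 19.0 kcal/mol in electronic energy above the complex of the two partners at ωB97X-D/def2-TZVP//B3LYP-D3(BJ)/def2-SVP in the gas phase.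

And the two ends of the path, how do they stand to each other? The geometry's own level has a -23.6 kcal/mol reaction energy in electronic energy between the minima at the two ends of the path at B3LYP-D3(BJ)/def2-SVP in the gas phase. The single points have a -32.8 kcal/mol reaction energy in electronic energy between the minima at the two ends of the path at M06-2X/def2-TZVP//B3LYP-D3(BJ)/def2-SVP in the gas phase, next a -30.4 kcal/mol reaction energy in electronic energy between the minima at the two ends of the path at ωB97X-D/def2-SVP//B3LYP-D3(BJ)/def2-SVP in the gas phase. The third of them comes to a -30.3 kcal/mol reaction energy in electronic energy between the minima at the two ends of the path at ωB97X-D/def2-TZVP//B3LYP-D3(BJ)/def2-SVP in the gas phase.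

How far does each barrier stand from the one at the geometry's own level? Taking the levels in the same order, in electronic energy in the gas phase, the change from B3LYP-D3(BJ)/def2-SVP to M06-2X/def2-TZVP//B3LYP-D3(BJ)/def2-SVP raises the barrier, counted from the complex of the two partners, by 3.6 kcal/mol. Next, in electronic energy in the gas phase, the change from B3LYP-D3(BJ)/def2-SVP to ωB97X-D/def2-SVP//B3LYP-D3(BJ)/def2-SVP raises the barrier, counted from the complex of the two partners, by 2.6 kcal/mol. Last, in electronic energy in the gas phase, the change from B3LYP-D3(BJ)/def2-SVP to ωB97X-D/def2-TZVP//B3LYP-D3(BJ)/def2-SVP raises the barrier, counted from the complex of the two partners, by 2.3 kcal/mol.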